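`CC(=O)OCC[C@@:2]1(F)[N:5]=[N:9]1`

On C2 of the reactant sit a fluorine atom and a chain of two methylene groups, and this chain ends at the ester oxygen of an acetate group: `CC(=O)OCC[C@@:2]1(F)[N:5]=[N:9]1>>CC(=O)OCC[C:2]F.[N:5]#[N:9]`. The step drawn here, read from left to right, is a loss of dinitrogen from a diazirine to a carbene. In the reactant, C2 is a ring atom with four partners: fluorine, the adjacent methylene carbon of the chain, N5 and N9. The ring has three atoms, and its two nitrogen atoms carry no substituent and no formal charge. N5 and N9 are joined to each other by a double bond. Two bonds break in the drawing, C2-N5 and C2-N9, and C2 gains no new partner in their place. In the drawn products, neither nitrogen atom is bonded to carbon. The two nitrogen atoms leave as one molecule of dinitrogen, in which N5-N9 is drawn as a triple bond. The other product holds C2, which carries no hydrogen and stands at the end of the chain. C2 ends with two bonds, one to fluorine and one to the adjacent methylene carbon. Each barrier stands above the reactant at its lowest located minimum; every structure stays as optimised in the gas phase; a solvent model changes the energy alone; the barriers told here are electronic energies, all at B3LYP-D3(BJ)/def2-SVP. This step's barrier is 36.6 kcal/mol in a conductor-like polarizable continuum model of acetonitrile and 37.5 kcal/mol in the SMD (solvation model based on density) continuum model of acetonitrile; the shift with the change of model is +0.9 kcal/mol. Looking at all 105 counted steps of this class, a median shift of +0.6 kcal/mol is found, and a span of +0.1 kcal/mol to +1.0 kcal/mol for eight of ten; this step, itself counted, lies within that span. When a further step of the class is taken up, its barrier in the conductor-like model of acetonitrile plus 0.6 kcal/mol stands for the one in the SMD model of acetonitrile, the margin being 0.5 kcal/mol, the span's greatest distance from the median; the margin is as wide as the shift scatters in the class and says nothing of a model's accuracy; at 0.5 kcal/mol the margin is over half of the median's 0.6 kcal/mol: the rule says which way the barrier shifts rather than how far. Taking this step as the case, 36.6 kcal/mol plus 0.6 kcal/mol is 37.2 kcal/mol, and the calculation in the SMD model of acetonitrile has 37.5 kcal/mol; the two lie 0.3 kcal/mol apart, inside the margin; had nothing been added, 0.9 kcal/mol would lie between the two.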